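Let us begin with what sits on the reacting atoms. The alkyne is `[CH:4]#[C:1]Cc1cccc(C(F)(F)F)c1`: C4 is the terminal carbon and bears one hydrogen, while C1 is the internal carbon and bears a methylene group that leads to a benzene ring with a trifluoromethyl group on it. The other reactant is `C[S:6][OH:8]`: S6 carries a methyl group and O8, and O8 carries H8. We write the whole step on the board as `FC(F)(F)c1cccc(C[C:1]#[CH:4])c1.C[S:6][OH:8]>>C[S@@:6]([C:1](Cc1cccc(C(F)(F)F)c1)=[CH2:4])=[O:8]`. As drawn, from left to right, this step is a syn addition of a sulfenic acid to an alkyne over five centres, giving the vinyl sulfoxide. Reading the two sides against each other, we see that C4-H8 forms, C1-S6 forms and O8-H8 breaks, so H8 ends on C4 and S6 ends on C1, with O8 still on S6.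

What should happen, looking only at these structures? One would expect a single passage with all the reacting atoms engaged at once, one transition state and no intermediate. The forecaster reasoned that sulfur should lean onto C1 first, because it is the soft end of the reagent and the alkyne is rich in electrons. That contact should leave some negative charge at C4, and that charge should then pull H8 across from O8. C1-S6 should therefore change before C4-H8. The forecaster argued that the energy released should keep the transition state from coming late. The forecaster thought that a proton moving around a ring should keep it from coming early, and it concluded that the transition state should be central. The forecaster expected a barrier like those of other cyclic additions of this kind.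

Before we walk the path: energies are given in electronic energy at B3LYP-D3(BJ)/def2-SVP in the gas phase, unless something else is named, and a barrier is counted from the complex of the two partners. Bond orders are Wiberg bond orders in the IAO basis.

Our eyes go to C4-H8, C1-S6 and O8-H8: 26% into the stretch of the path in which the bonds change, the electronic energy at B3LYP-D3(BJ)/def2-SVP in the gas phase stands at 11.1 kcal/mol above the complex of the two partners; C4-H8 is 1.74 Å long (bond order 0.12), C1-S6 is 2.59 Å long (0.15), O8-H8 is 1.01 Å long (0.74).

Where does the transition state lie? The transition state comes at 51% of the stretch of the path in which the bonds change. The blind forecast that the transition state would be central holds: judged by how far the bond changes have come at the transition state, 41% on average (under 40% early, over 60% late), the transition state is central; the per cent of the stretch says where it lies on the way, which is another measure.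

For the height of the pass, the calculation gives a barrier of 19.6 kcal/mol in electronic energy above the complex of the two partners at ωB97M-V/def2-TZVP//B3LYP-D3(BJ)/def2-SVP in the gas phase. The path itself has a barrier of 16.0 kcal/mol in electronic energy above the complex of the two partners at B3LYP-D3(BJ)/def2-SVP in the gas phase. The blind forecast of 23.0 kcal/mol for the barrier in electronic energy above the complex of the two partners at B3LYP-D3(BJ)/def2-SVP in the gas phase lies 7.0 kcal/mol over the calculated value.

How do O8-H8 and C4-H8 run along the path? Along the path O8-H8 and C4-H8 change together.

And C1-S6 against C4-H8? The blind forecast that C1-S6 would change before C4-H8 along the path meets numbers that point both ways: the bond orders put C1-S6 slightly ahead early on and C4-H8 ahead on the far side of the pass, and neither leads by enough on every measure for a firm call.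

As for the shape of the path, the forecast that the path would run in one stage holds: along the path the bonds change in one stage.

On the far side of the pass our eyes return to H8 and S6: 98% into the stretch of the path in which the bonds change, the electronic energy at B3LYP-D3(BJ)/def2-SVP in the gas phase stands at 9.6 kcal/mol below the complex of the two partners; C4-H8 is 1.10 Å long (bond order 0.89), C1-S6 is 2.01 Å long (0.76), O8-H8 is 1.96 Å long (0.05). The point at 98% of that stretch is not the path's end: its energy stands 6.0 kcal/mol above the minimum at the product end of the path. The step as a whole shows a reaction energy of -15.6 kcal/mol in electronic energy between the minima at the two ends of the path at B3LYP-D3(BJ)/def2-SVP in the gas phase. The def2-SVP basis is too small for the bonds of oxidised sulfur. This step's reaction energy is better taken from ωB97M-V/def2-TZVP, which on the same geometries gives -23.0 kcal/mol.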